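Look at the ring with me. The reactant `O[C:1]1=[CH:8][O:6][O:5][CH2:9]1` is a ring of five atoms as drawn: C1, C8, O6, O5 and C9, in that order round the circle, with C9 joined back to C1. C1 carries a hydroxyl group, and it is double-bonded to C8. O6 and O5 are joined to one another, a peroxide link inside the ring. C9 is a methylene carbon between O5 and C1.

Now the product, `O[C:1](/[CH:8]=[O+:6]\[O-:5])=[CH2:9]`. What has gone? The ring itself: the product is an open chain. C9-O5 breaks, and that is the only bond of the drawing that is lost. Nothing new forms. The remaining bonds are redrawn. C9-C1 rises to a double bond, C1-C8 drops to a single bond, and C8-O6 rises to a double bond. O6 ends with a formal positive charge and O5 with a formal negative one, and the two oxygens stay joined. At the transition state the reacting atoms form a ring of five atoms, the same five you have just walked round.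

So what do you want to know? How long is C9-O5 at different places on the way, and how much bond is left in it? Where on that way does the transition state lie? How high is the climb?

Two conventions, then we set off. For every bond order you will hear, the bond orders are of Wiberg's kind, in the IAO basis. And for the energies, energies are given in electronic energy at B3LYP-D3(BJ)/def2-SVP in the gas phase, unless something else is named, and a barrier is counted from the minimum at the reactant end of the path.

Keep your eye on the methylene carbon and its oxygen neighbour. In the calculation, at 24% of the stretch of the path in which the bonds change the electronic energy at B3LYP-D3(BJ)/def2-SVP in the gas phase is 23.4 kcal/mol above the minimum at the reactant end of the path, with C9-O5 at 1.77 Å (bond order 0.81).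

Where does the top of the path come? On this path the transition state comes at 57% of the stretch of the path in which the bonds change. What stands there? The computed path has a barrier in electronic energy above the minimum at the reactant end of the path at B3LYP-D3(BJ)/def2-SVP in the gas phase that comes to 37.4 kcal/mol. A second treatment of the same geometries yields a barrier in electronic energy above the minimum at the reactant end of the path at ωB97M-V/def2-TZVP//B3LYP-D3(BJ)/def2-SVP in the gas phase that comes to 42.9 kcal/mol.

Is there a pause anywhere along the way, a second act? As the calculation traces it, the path has a single stage.

Now go on past the top, toward the open chain. Look again at the same two atoms, C9 and O5, and ask what still connects them and where the energy stands. On the product side, at 74% of the stretch of the path in which the bonds change the electronic energy at B3LYP-D3(BJ)/def2-SVP in the gas phase is 35.0 kcal/mol above the minimum at the reactant end of the path, with C9-O5 at 2.27 Å (bond order 0.30).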